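Start with the groups around the reacting atoms, and keep the drawing in front of you: `COC(=O)[C:5](/[CH:7]=[N:9]/c1ccncc1)=[N+:6]=[N-:3]>>COC(=O)[c:5]1[cH:7][n:9](-c2ccncc2)[n:3][n:6]1`. As drawn, from left to right, this step is a ring closure of an alpha-diazoimine to a 1,2,3-triazole. What do you see at C5? This carbon carries a methyl ester group, and it carries the diazo unit as well: N6 is bonded to it and bears the formal positive charge, and N3, at the end of that unit, bears the formal negative charge. The third neighbour of C5 is C7. What sits on C7? A single hydrogen, and a double bond to N9. And on N9? A pyridine ring, joined through the ring carbon opposite its own nitrogen. You are looking at an open chain of five reacting atoms, N3, N6, C5, C7 and N9, and both of its ends are nitrogens.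

Which bonds have to change? Join the two ends: N9-N3 forms, and this new bond closes the chain. No bond breaks, and every atom of the chain stays bonded to its neighbours. Now read the double bonds. With the product written in alternating bonds, C7-C5, a single bond in the reactant, gains double-bond character, and N9-C7 and C5-N6 each drop to a single bond. What does the product hold that is new? It holds a five-membered ring of three nitrogens and two carbons, and the formal charges are gone. N9 bears the pyridine ring and two ring neighbours, C5 keeps the ester group, and C7 keeps its hydrogen.

Electronic energies in the gas phase, barriers from the reactant at its lowest located minimum; both levels on geometries from B3LYP-D3(BJ)/def2-SVP. Between M06-2X/def2-TZVP and ωB97M-V/def2-TZVP this step's barrier moves by -2.4 kcal/mol: from 12.7 kcal/mol to 10.3 kcal/mol. The class's own record, 71 steps computed alike: a median move of -2.4 kcal/mol, eight of ten from -2.9 kcal/mol to -1.9 kcal/mol: this step lies inside that span. For a next step of this class computed alike: add the class's median to the barrier at M06-2X/def2-TZVP and allow for 0.5 kcal/mol: in eight of ten or more of these steps the sum lay that near the barrier at ωB97M-V/def2-TZVP. For this step the sum is 10.3 kcal/mol and the barrier at ωB97M-V/def2-TZVP 10.3 kcal/mol: 0.0 kcal/mol apart, within the allowance; taken as it is, the barrier at M06-2X/def2-TZVP misses that at ωB97M-V/def2-TZVP by 2.4 kcal/mol; this step is itself among the 71 steps counted.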